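Read from left to right, the reaction is `C[C:3](=[O:7])[N:8](c1ccccc1Cl)[SiH3:1]>>C/[C:3]([O:7][SiH3:1])=[N:8]\c1ccccc1Cl`.

Which groups sit on or next to the labelled atoms? C3 carries a methyl group and a double bond to O7, and it is bonded to N8 as well, so the left-hand molecule is an amide of acetic acid. N8 has no hydrogen: its three bonds go to C3, to Si1 and to a phenyl ring. Si1 bears three hydrogens. The phenyl ring is six-membered, with a chlorine on the ring carbon next to the one bonded to N8.

As drawn, from left to right, this step is a 1,3-shift of a silyl group from nitrogen to oxygen.

Where do the two ends of that shift lie in the reactant? O7 and N8 are both attached to C3, and they have no bond to each other. Si1 is bonded to N8 and has no bond to O7. O7 carries nothing but C3.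

What stays as drawn? The methyl group remains on C3 and the phenyl ring remains on N8, with its chlorine in place. The three hydrogens remain on Si1. Neither structure has a formal charge, and no atom enters or leaves: the two molecules are isomers.

Which bonds change? Si1-O7 forms. Si1-N8 breaks. N8-C3 rises to a double bond. C3-O7 drops to a single bond.

What is the product, then? It is a silyl imidate: O7 now bears Si1, and N8 bears just C3 and the chlorinated phenyl ring.

B3LYP-D3(BJ)/def2-SVP, gas phase, for energies, geometries and harmonic frequencies alike; in this class one molecule passes through the saddle point, and both barriers count from the reactant at its lowest located minimum.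

Added here is the change in zero-point energy, the energy that a molecule's vibrations keep even at absolute zero.

This reaction's barrier: 13.5 kcal/mol in electronic energy, 13.3 kcal/mol with zero-point energy; the correction is -0.2 kcal/mol.

104 reactions of the class are counted: their median correction is -0.5 kcal/mol, and four of five run from -0.8 kcal/mol to -0.3 kcal/mol.

Among these reactions a correction of -0.5 kcal/mol brought the electronic barrier to the one with zero-point energy, within a margin of 0.3 kcal/mol, in at least four cases in five.

Here: 13.5 kcal/mol less 0.5 kcal/mol leaves 13.0 kcal/mol, against 13.3 kcal/mol computed: 0.3 kcal/mol apart, inside the margin.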